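A: Start at the reactant end of the path, with the structure as drawn: `[N-:6]=[N+:1]=[N:5][C:9](=O)[C:7]1(c2ccccc2)CC1`. Its carbonyl carbon C9 carries the oxygen, a chain of three nitrogens, and C7. The chain runs N5, N1, N6, with N5 on C9 and N6 at the open end. C7 is a ring carbon and bears a phenyl group. The ring has three members.

B: And the whole step?

A: Written out with its labels, it runs `O=[C:9]([N:5]=[N+:1]=[N-:6])[C:7]1(c2ccccc2)CC1>>[N:6]#[N:1].O=[C:9]=[N:5][C:7]1(c2ccccc2)CC1`

A: As drawn, from left to right, this step is a Curtius rearrangement.

B: Which bonds does the drawing ask to change?

A: One bond forms, C7-N5. Two bonds break, C7-C9 and N5-N1. C9-N5 rises to a double bond. N1 and N6 leave as `N#N`, drawn with a triple bond between them. The other product, `O=[C:9]=[N:5][C:7]1(c2ccccc2)CC1`, has C9 between the oxygen and N5, and N5 on C7.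

B: Does anything on the ring change?

A: As drawn, the ring and the phenyl group stand on C7 at both ends, and none of their bonds is among those that change.

B: So C7 has to give up C9 and take on N5, while N5 has to give up N1. What is open, then? Where on the path does the transition state lie, and how high is it? Do the bonds change together or one after the other?

A: We can follow those along the path. Two conventions come first. Energies are given in electronic energy at B3LYP-D3(BJ)/def2-SVP in the gas phase, unless something else is named, and a barrier is counted from the minimum at the reactant end of the path. Charges are IAO charges and bond orders are Wiberg bond orders in the IAO basis.

B: Then where is the transition state?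

A: The transition state comes at 22% of the stretch of the path in which the bonds change.

B: What is there to look at in the molecule at that place?

A: Look at N5, which sits in two of the changing bonds, and at C7, which also sits in two of them. 22% into the stretch of the path in which the bonds change, the electronic energy at B3LYP-D3(BJ)/def2-SVP in the gas phase stands at 37.0 kcal/mol above the minimum at the reactant end of the path; C7-N5 is 2.17 Å long (bond order 0.16), C7-C9 is 1.58 Å long (0.77), N5-N1 is 1.77 Å long (0.51).

B: How high is the climb?

A: The climb comes out as a barrier in electronic energy above the minimum at the reactant end of the path at B3LYP-D3(BJ)/def2-SVP in the gas phase that comes to 37.0 kcal/mol. Beside it stands a barrier in electronic energy above the minimum at the reactant end of the path at ωB97M-V/def2-TZVP//B3LYP-D3(BJ)/def2-SVP in the gas phase that comes to 29.3 kcal/mol.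

B: How far have the bond changes come at that saddle point?

A: Judged by how far the bond changes have come, the transition state is early.

B: Together, or one after the other?

A: Along the path N5-N1 changes before C7-N5, and along the path N5-N1 changes before C7-C9.

B: Where does each of the three reach its midpoint?

A: N5-N1 is half changed at 16% of the stretch of the path in which the bonds change; C7-C9 is half changed at 43% of that stretch; C7-N5 is half changed at 48% of that stretch.

B: And how many stages does the path have?

A: The path has a single stage.

B: What is there to look at further along, past the transition state?

A: Stay with the same three bonds, and look at which partner C7 holds. 76% into the stretch of the path in which the bonds change, the electronic energy at B3LYP-D3(BJ)/def2-SVP in the gas phase stands at 15.5 kcal/mol below the minimum at the reactant end of the path; C7-N5 is 1.56 Å long (bond order 0.81), C7-C9 is 1.98 Å long (0.12), N5-N1 is 2.57 Å long (0.01). The point at 76% of that stretch is not the path's end: its energy stands 29.3 kcal/mol above the minimum at the product end of the path. The calculation gives a reaction energy in electronic energy between the minima at the two ends of the path at B3LYP-D3(BJ)/def2-SVP in the gas phase that comes to -44.8 kcal/mol. This step's reaction energy is better taken from ωB97M-V/def2-TZVP, which on the same geometries gives -52.9 kcal/mol.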